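Which bonds are made and broken in the step `N#Cc1ccc[c:5]([C:1](=O)[N:4]=[N+:8]=[N-:2])c1>>N#Cc1ccc[c:5]([N:4]=[C:1]=O)c1.[N:8]#[N:2]`, and what sits at the reacting atoms?

The step drawn here, read from left to right, is a Curtius rearrangement.

C5-N4 has to be made, and C5-C1 and N4-N8 have to be broken. Two further bonds change their order: C1-N4 rises to a double bond, and N8-N2, drawn as a double bond in the reactant, becomes the triple bond of dinitrogen.

The reactant is an acyl azide built on a benzene ring. The six-membered ring carries two substituents, a cyano group and the carbonyl azide group, and these stand meta to each other. C5 is the ring carbon that holds the carbonyl azide group, and one unsubstituted ring carbon separates it from the carbon that holds the cyano group. C1 is the carbonyl carbon: it is joined to its oxygen by a double bond and to C5 and N4 by single bonds. N4 is one end of a chain of three nitrogens, N4, N8 and N2, drawn with two double bonds. N8 bears a formal positive charge and N2 a formal negative charge, while N4 carries no hydrogen and has C1 and N8 as its two neighbours.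

In the organic product, N4 stands directly on the ring at C5, and C1 lies between N4 and its oxygen in a new isocyanate group. N8 and N2 leave as dinitrogen, and both formal charges are gone. The cyano group is the same on both sides.

Both barriers are electronic energies in the gas phase, counted from the reactant at its lowest located minimum, on geometries from B3LYP-D3(BJ)/def2-SVP. From B3LYP-D3(BJ)/def2-SVP to B3LYP-D3(BJ)/def2-TZVP this step's barrier goes from 41.3 kcal/mol to 34.4 kcal/mol: by -6.9 kcal/mol. Its class, 203 steps computed alike, has a median of -5.7 kcal/mol for that change, with eight of ten from -6.8 kcal/mol to -5.2 kcal/mol: this step lies under the lower end of that span. In eight of ten or more of these steps the class's median, added to the barrier at B3LYP-D3(BJ)/def2-SVP, gave the barrier at B3LYP-D3(BJ)/def2-TZVP to within 1.1 kcal/mol: on a next step of the class computed alike allow for that much. For this step the sum did not come within the allowance: 35.6 kcal/mol, 1.2 kcal/mol from its barrier at B3LYP-D3(BJ)/def2-TZVP.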